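`FC(F)(F)[C:5]#[N+:3][S-:7].C/[CH:9]=[N:1]/c1ccc(F)cc1`

Bonds to track: C5-C9, S7-N1, C5-N3 and C9-N1, all between labelled atoms of this drawing: `FC(F)(F)[C:5]#[N+:3][S-:7].C/[CH:9]=[N:1]/c1ccc(F)cc1>>C[C@H:9]1[C:5](C(F)(F)F)=[N:3][S:7][N:1]1c1ccc(F)cc1`. As drawn, from left to right, this step is a 1,3-dipolar cycloaddition of a nitrile sulfide to an imine. This way round is one of two ways in which these two partners could add; calculation alone does not settle which way such partners take in an experiment.

The left side holds two separate molecules. The nitrile sulfide `FC(F)(F)[C:5]#[N+:3][S-:7]` is a three-atom chain of C5, N3 and S7, with a triple bond C5-N3, a formal plus charge on N3 and a formal minus charge on S7. C5, the carbon end of that chain, carries a trifluoromethyl group, and S7 is its bare sulfur end. The imine `C/[CH:9]=[N:1]/c1ccc(F)cc1` has a double bond C9-N1. C9 carries a methyl group and one hydrogen, and N1 carries a phenyl ring with fluorine para to the nitrogen.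

The right side is one molecule, `C[C@H:9]1[C:5](C(F)(F)F)=[N:3][S:7][N:1]1c1ccc(F)cc1`, with a five-membered ring of two carbons, two nitrogens and one sulfur. C5-C9 forms, joining the carbon end of the chain to the imine carbon. S7-N1 forms, joining the sulfur end to the imine nitrogen. These two new bonds close the ring. C9-N1 drops to a single bond. C5-N3 is drawn triple on the left and double on the right. Both of those atom pairs stay bonded, so no bond is gone outright. No atom of the product bears a formal charge. C9 now has four different groups and is drawn with one definite configuration.

The level is B3LYP-D3(BJ)/def2-SVP in the gas phase, for geometries and harmonic frequencies too; the class is one in which two molecules become one; each reaction energy is the difference between the separate, relaxed molecules of the two sides: what the product side has, less what the reactant side has; 298.15 K, every species an ideal gas at 1 atm. This step has an electronic reaction energy of -35.6 kcal/mol; in free energy it stands at -17.6 kcal/mol: a correction of +18.0 kcal/mol. +15.4 kcal/mol is the entropy term by itself: two freely moving molecules have become one, which trades translation and rotation for vibration; beside the entropy term stands +2.6 kcal/mol of zero-point energy and thermal enthalpy. Whatever the class, over 22,021 computed steps in which two molecules become one, the largest with 28 non-hydrogen atoms, the correction has a median of +18.1 kcal/mol, and four in five lie between +16.1 kcal/mol and +19.7 kcal/mol; where no class is known, add 18.1 kcal/mol to the electronic reaction energy and keep a margin of 2.0 kcal/mol. That margin comes from the classes counted, most of them cycloadditions, and does not hold for every class: many steps that join two molecules add only about 15 kcal/mol. Counting this class alone, 69 steps give a median correction of +17.5 kcal/mol, four in five between +15.9 kcal/mol and +18.8 kcal/mol; the step told here stands inside that range. The finer rule puts the reaction energy in free energy of a further step of the class at its electronic reaction energy plus 17.5 kcal/mol, margin 1.6 kcal/mol, that range's farthest reach from its median; both margins are on the correction between the two kinds of energy, neither on the level's own error. This step by the coarser rule: -17.5 kcal/mol, against -17.6 kcal/mol from the calculation, a gap of 0.1 kcal/mol, inside that rule's margin of 2.0 kcal/mol. The class's rule yields -35.6 kcal/mol plus 17.5 kcal/mol, that is -18.1 kcal/mol, and leaves 0.5 kcal/mol to the computed -17.6 kcal/mol: inside the class's margin of 1.6 kcal/mol; here the coarser rule comes nearer. This step's electronic reaction energy is better taken from ωB97M-V/def2-TZVP, which on the same geometries gives -45.2 kcal/mol.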